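Can you take me through this step, from the drawing to its barrier?

Start with the groups around the reacting atoms in `C/C(C(F)F)=[C:2]1/[CH2:7][C:4](=O)[O:5]1`. The ring has four members: C2, C7, C4 and O5. C2 bears the ring oxygen O5 and the ring methylene C7, and an exocyclic double bond joins it to a carbon that carries a methyl group and a difluoromethyl group. C7 is a methylene group between C2 and C4. C4 is a carbonyl carbon, bonded to O5 in the ring. The products are `C=C=C(C)C(F)F` and `O=C=O`.

As drawn, from left to right, this step is a loss of carbon dioxide from a 4-alkylidene beta-lactone to an allene.

Two bonds break, C7-C4 and O5-C2, on opposite sides of the ring. C2-C7 rises to a double bond, and C2 now bears two double bonds, one to the methylene end C7 and one to the carbon with the methyl and difluoromethyl groups. C4-O5 rises to a double bond, and C4 departs with its two oxygens as carbon dioxide.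

Counted from the reactant at its lowest located minimum: electronic energies, gas phase, geometries from B3LYP-D3(BJ)/def2-SVP throughout. From B3LYP-D3(BJ)/def2-SVP to B3LYP-D3(BJ)/def2-TZVP this step's barrier goes from 49.6 kcal/mol to 46.1 kcal/mol: by -3.5 kcal/mol. The moves of 62 steps computed alike in its class have the median -3.6 kcal/mol; the middle eight tenths reach from -4.0 kcal/mol to -2.8 kcal/mol: this step lies inside that span. Take the barrier at B3LYP-D3(BJ)/def2-SVP of a next step computed alike and add the median of its class; the barrier at B3LYP-D3(BJ)/def2-TZVP should lie within 0.8 kcal/mol of that: eight of ten or more of the steps counted came within the allowance. Taken as it is, this step's barrier at B3LYP-D3(BJ)/def2-SVP misses the one at B3LYP-D3(BJ)/def2-TZVP by 3.5 kcal/mol; with the median added the sum reads 46.0 kcal/mol and misses by 0.1 kcal/mol: within the allowance. This step is itself among the 62 steps counted. B3LYP-D3(BJ)/def2-TZVP puts this step's barrier too low: on the same geometries ωB97M-V/def2-TZVP gives 53.7 kcal/mol.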